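`FC(F)(F)C(F)(F)[CH:10]=[CH2:4].Fc1cc(F)cc([C:5](=[O:6])[O:7][OH:1])c1>>FC(F)(F)C(F)(F)[C@@H:10]1[CH2:4][O:1]1.Fc1cc(F)cc([C:5]([OH:6])=[O:7])c1`

`COC(=O)O[CH:10]=[CH2:4].Fc1cc(F)cc([C:5](=[O:6])[O:7][OH:1])c1>>COC(=O)O[C@H:10]1[CH2:4][O:1]1.Fc1cc(F)cc([C:5]([OH:6])=[O:7])c1`

Each of the two reactions drawn here, read from left to right, is an epoxidation of an alkene by a peracid (the Prilezhaev reaction).

What stays the same in both: the oxidant, and every bond change. The oxidant is a peracid on an aromatic ring with two fluorine atoms, each meta to the ring carbon that bears C5. C5 holds the carbonyl oxygen O6 and the oxygen O7, and O7 is joined to O1, which carries H1. The other partner is a terminal alkene in both reactions, with the double bond between C4, a methylene end, and C10.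

Bond changes, for both members: C4-O1 and C10-O1 form, so O1 ends up bridging the two alkene carbons. O1-O7 breaks and O1-H1 breaks, and H1-O6 forms. C4-C10 drops to a single bond, C5-O6 drops to a single bond, and O7-C5 rises to a double bond.

The one thing changed is the group on C10, an atom that gains a bond. In the pentafluoroethyl member, C10 is bonded to a carbon with two fluorines, and that carbon to a trifluoromethyl carbon. In the methoxycarbonyloxy member, C10 is bonded to an oxygen, that oxygen to a carbonyl carbon, and that carbon to a methoxy group. C4 carries hydrogens only in both.

Products: an epoxide, a three-membered ring of two carbons and one oxygen, with the group still attached, plus the same difluorobenzoic acid from both reactions.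

Every barrier below is an electronic energy in the gas phase; which barrier is the lower is said only for gaps over 1.0 kcal/mol; for either member a barrier is the height above the separated molecules; one set of geometries, from B3LYP-D3(BJ)/def2-SVP, serves both levels.

At B3LYP-D3(BJ)/def2-SVP, the pentafluoroethyl member has a barrier of 16.1 kcal/mol and the methoxycarbonyloxy member one of 12.4 kcal/mol; the methoxycarbonyloxy member's is the lower by 3.7 kcal/mol.

At B3LYP-D3(BJ)/def2-TZVP the barrier is 19.7 kcal/mol for the pentafluoroethyl member and 13.2 kcal/mol for the methoxycarbonyloxy member; the gap is 6.5 kcal/mol, and the lower barrier is the methoxycarbonyloxy member's.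

Between B3LYP-D3(BJ)/def2-SVP and B3LYP-D3(BJ)/def2-TZVP the two barriers move by +3.6 kcal/mol (the pentafluoroethyl member) and +0.8 kcal/mol (the methoxycarbonyloxy member); the gap, the methoxycarbonyloxy member's barrier less the pentafluoroethyl member's, goes from -3.7 kcal/mol to -6.5 kcal/mol: a move of 2.8 kcal/mol.

For the 551 pairs counted in this class, which 404 reactions make up, the sizes of the moves have these medians: 1.8 kcal/mol for a barrier, 0.5 kcal/mol for a gap; for eight of ten gaps the move is 1.0 kcal/mol or less; where the gap is called at B3LYP-D3(BJ)/def2-SVP, in 390 pairs, the order holds at B3LYP-D3(BJ)/def2-TZVP in 355, turns in none and is too close to call in 35; the count takes in this pair too.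

Turning to a further pair of the class, the estimate of the gap at B3LYP-D3(BJ)/def2-TZVP is the gap at B3LYP-D3(BJ)/def2-SVP, to within 1.0 kcal/mol in eight cases of ten; the barriers themselves move at least twice as far: 1.8 kcal/mol in the median against 0.5 kcal/mol; how true either level is lies outside these numbers.

With 2.8 kcal/mol, the move of this pair's gap lies beyond the allowance of 1.0 kcal/mol; and the order stands: the lower barrier is the methoxycarbonyloxy member's at B3LYP-D3(BJ)/def2-SVP and at B3LYP-D3(BJ)/def2-TZVP.

How often such an estimate holds was counted on some computed cases of the class; for further cases it may hold less often.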